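`O=[C:4]1[CH2:6][C@@:8](c2ccc(F)cc2)(C(F)(F)F)[O:7]1>>O=[C:4]=[CH2:6].Fc1ccc([C:8](C(F)(F)F)=[O:7])cc1`

`CC(=O)OC[C@:8]1(C(F)(F)F)[CH2:6][C:4](=O)[O:7]1>>CC(=O)OC[C:8](C(F)(F)F)=[O:7].O=[C:4]=[CH2:6]`

As drawn, from left to right, either reaction is a [2+2] cycloreversion of a beta-lactone to a ketene and a carbonyl compound.

The single change between the two structures is the group on C8. The 4-fluorophenyl member carries a benzene ring there, with fluorine para to the point of attachment; the acetoxymethyl member carries a methylene carbon bonded to the oxygen of an acetate ester. All the other atoms of the two reactants are common to both. Each reactant contains a four-membered lactone ring made up of C4, C6, C8 and O7. C4 is the carbonyl carbon, bonded to its exocyclic oxygen, to the ring oxygen O7 and to the methylene carbon C6. C8 is bonded to C6, to O7, to a trifluoromethyl group and to the changed group. That group sits directly on a reacting atom, C8 being one end of a bond that breaks. In both reactions two ring bonds break, C6-C8 and O7-C4, and no bond forms. C6-C4 rises to a double bond, and C8-O7 rises to a double bond. The ring opens into two molecules. C4 and C6 end up in ketene, the same product in both reactions. C8 and O7 become the carbonyl group of a trifluoromethyl ketone, whose remaining substituent on C8 is the 4-fluorophenyl ring in the 4-fluorophenyl member and the acetoxymethyl group in the acetoxymethyl member.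

The level B3LYP-D3(BJ)/def2-SVP and the gas phase apply to every barrier here; two barriers that lie 1.0 kcal/mol or less apart count as too close to call; a barrier means, for both members, the height above the reactant at its lowest located minimum; the geometries come from B3LYP-D3(BJ)/def2-SVP for both kinds of energy, the harmonic frequencies from the same level; for the free energies every molecule counts as an ideal gas at 1 atm and 298.15 K. In electronic energy the barrier is 52.3 kcal/mol for the 4-fluorophenyl member and 54.5 kcal/mol for the acetoxymethyl member; the gap is 2.2 kcal/mol, and the lower barrier is the 4-fluorophenyl member's. The barriers in free energy are 49.4 kcal/mol for the 4-fluorophenyl member and 51.0 kcal/mol for the acetoxymethyl member: the two lie 1.6 kcal/mol apart, and the 4-fluorophenyl member has the lower barrier. The change from electronic energy to free energy moves the 4-fluorophenyl member's barrier by -2.9 kcal/mol and the acetoxymethyl member's by -3.5 kcal/mol; the gap between the two, counted as the acetoxymethyl member's barrier less the 4-fluorophenyl member's, changes from +2.2 kcal/mol to +1.6 kcal/mol, by 0.6 kcal/mol. Across 170 counted pairs of 138 reactions in this class, the median size of a barrier's move is 3.4 kcal/mol, that of a gap's move 0.5 kcal/mol; 0.8 kcal/mol or less is the move of eight gaps in ten; 129 of the pairs have a gap that is called in electronic energy: in free energy the order is kept in 115 of these, turned round in none and too close to call in 14; the count takes in this pair too. Turning to a further pair of the class, the gap in electronic energy carries over to free energy as it is, within 0.8 kcal/mol in eight cases of ten; a single barrier is another matter: its median move, 3.4 kcal/mol, is at least twice the gap's, 0.5 kcal/mol; none of these numbers says how accurate the harmonic treatment is. Here the gap moves by 0.6 kcal/mol, which is within the allowance of 0.8 kcal/mol; the pair's order holds: the 4-fluorophenyl member has the lower barrier in electronic energy and in free energy.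

How often such an estimate holds was counted on some computed cases of the class; for further cases it may hold less often.

On the same geometries the more reliable ωB97M-V/def2-TZVP gives electronic barriers of 58.9 kcal/mol for the 4-fluorophenyl member and 54.3 kcal/mol for the acetoxymethyl member. By those values the acetoxymethyl member has the lower barrier, the reverse of the order found above. In free energy, by the same corrections as above, they become 56.0 kcal/mol for the 4-fluorophenyl member and 50.8 kcal/mol for the acetoxymethyl member, so there the acetoxymethyl member has the lower barrier, the reverse of the order found above.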